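Bonds to make and break in `[CH:7]#[N+:3][NH-:9].COC(=O)O[CH:6]=[CH2:1]>>COC(=O)O[C@@H:6]1[NH:9][N:3]=[CH:7][CH2:1]1`: C7-C1 and N9-C6 form, and no bond is cut outright. As drawn, from left to right, this step is a 1,3-dipolar cycloaddition of a nitrile imine to an alkene.

Note to self, the partners. `[CH:7]#[N+:3][NH-:9]` is a chain of three heavy atoms: C7 carries one hydrogen and a triple bond to N3, N3 carries the formal plus charge, and N9 carries the formal minus charge and one hydrogen. Those two hydrogens are all it has in the way of substituents. `COC(=O)O[CH:6]=[CH2:1]` is vinyl methyl carbonate. Its double bond joins C6 and C1. C1 is the bare end, a methylene with two hydrogens. C6 carries one hydrogen and an oxygen of the carbonate, whose far side ends in a methoxy group. The carbonate's own bonds stay as they are throughout.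

The pairing as drawn: the carbon end of the chain, C7, bonds to the methylene C1, and the nitrogen end, N9, bonds to C6, the carbon with the oxygen on it. C7-N3 drops to a double bond and C1-C6 drops to a single bond. N3-N9 is drawn single on both sides of the arrow. No hydrogen moves in the drawing.

What is new in `COC(=O)O[C@@H:6]1[NH:9][N:3]=[CH:7][CH2:1]1` is a neutral ring of five atoms, with both formal charges gone. The carbonate now hangs on C6, a stereocentre drawn in one configuration, with N9 and C1 as its ring neighbours.

Electronic energies in the gas phase, barriers from the separated molecules; both levels on geometries from B3LYP-D3(BJ)/def2-SVP. The barrier of this step: 9.5 kcal/mol at B3LYP/def2-SVP; 4.2 kcal/mol at B3LYP-D3(BJ)/def2-SVP; the move, -5.3 kcal/mol. The class's own record, 173 steps computed alike: a median move of -6.6 kcal/mol, eight of ten from -7.9 kcal/mol to -5.7 kcal/mol: this step lies over the upper end of that span. What to allow for on a next step of this class computed alike: 1.3 kcal/mol around the barrier at B3LYP/def2-SVP with the class's median added, as in eight of ten or more of these steps. For this step the sum is 2.9 kcal/mol and the barrier at B3LYP-D3(BJ)/def2-SVP 4.2 kcal/mol: 1.3 kcal/mol apart, within the allowance.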